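`C=[C:6](OC)[O:7][CH:8](C)[O:1]C`

Bonds to keep straight for this step: C6-O1 forms, C6-O7 breaks and C8-O1 breaks, and C8-O7 rises to a double bond. That is the whole ledger.

The starting molecule is `C=[C:6](OC)[O:7][CH:8](C)[O:1]C`. C6 is the alkene carbon that carries a methoxy group and O7. O7 bridges to C8, and C8 holds a methyl group, a hydrogen and the methoxy oxygen O1. In effect the methoxy group on C8 is handed over to C6, while O7 stays with C8. The fragments are `C[CH:8]=[O:7]`, which keeps C8 and O7, and `C=[C:6](OC)[O:1]C`, where C6 now bears two methoxy groups. Written as one line: `C=[C:6](OC)[O:7][CH:8](C)[O:1]C>>C[CH:8]=[O:7].C=[C:6](OC)[O:1]C`.

At the saddle point the reacting atoms C6, O7, C8 and O1 form a ring of four atoms. The saddle point and the minima on both sides of it were optimised at B3LYP-D3(BJ)/def2-SVP in the gas phase; the other two levels are single points on those geometries.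

Questions for later me. How high is the barrier for this four-atom exchange at the level of the geometries? What do the two other levels give for the same saddle point? What does the step cost from end to end? By how much does each of the other levels differ from the geometry's own?

Convention before any energy: what follows is electronic energy at B3LYP-D3(BJ)/def2-SVP in the gas phase wherever nothing else is named, with each barrier counted from the minimum at the reactant end of the path.

Barriers, with the geometry's own level leading the list: on the geometries optimised at B3LYP-D3(BJ)/def2-SVP, the saddle point's and those of the minima on both sides, the barrier in electronic energy above the minimum at the reactant end of the path in the gas phase comes to 69.3 kcal/mol at B3LYP-D3(BJ)/def2-SVP, 73.2 kcal/mol at M06-2X/def2-TZVP and 69.7 kcal/mol at ωB97M-V/def2-TZVP.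

Now the two ends of the path. For the split into the two fragments the optimisation level has a reaction energy of 5.8 kcal/mol in electronic energy between the minima at the two ends of the path at B3LYP-D3(BJ)/def2-SVP in the gas phase. Next in the list comes a reaction energy of 8.3 kcal/mol in electronic energy between the minima at the two ends of the path at M06-2X/def2-TZVP//B3LYP-D3(BJ)/def2-SVP in the gas phase. The third entry is a reaction energy of 6.6 kcal/mol in electronic energy between the minima at the two ends of the path at ωB97M-V/def2-TZVP//B3LYP-D3(BJ)/def2-SVP in the gas phase.

Finally the shifts of the barrier against the geometry's own level, same order of levels. As computed, going from B3LYP-D3(BJ)/def2-SVP to M06-2X/def2-TZVP//B3LYP-D3(BJ)/def2-SVP, in electronic energy in the gas phase, raises the barrier, counted from the minimum at the reactant end of the path, by 3.9 kcal/mol. For the remaining level, going from B3LYP-D3(BJ)/def2-SVP to ωB97M-V/def2-TZVP//B3LYP-D3(BJ)/def2-SVP, in electronic energy in the gas phase, moves the barrier, counted from the minimum at the reactant end of the path, by 0.4 kcal/mol, which counts as about the same.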